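Take the labels in `COC(=O)OC[C:4]([CH2:6]OC(=O)OC)=[O+:9][O-:7]>>COC(=O)OC/[C:4](=[CH:6]/OC(=O)OC)[O:9][OH:7]` and ask which bonds have to be made and broken: H6-O7 has to form, and H6-C6 has to break. As drawn, from left to right, this step is a 1,4-shift of a hydrogen from the syn alkyl group of a carbonyl oxide to its end oxygen. What are you looking at on the left? The reactant has C4 doubly bonded to O9; O9 carries the formal positive charge, and O7, the terminal oxygen bonded to O9, carries the formal negative charge. What else does C4 bear? You find two carbon arms on it. One is the methylene carbon C6, which holds H6 and a second hydrogen and is also bonded to the oxygen of a methyl carbonate group. The other is an unlabelled methylene carbon that carries its own methyl carbonate group through oxygen, and the two arms are alike as drawn. Which bonds change besides the two that involve H6? C6-C4 rises to a double bond, and C4-O9 drops to a single bond. And what is new on the right? The product is a vinyl hydroperoxide: C4 now bears the peroxide chain through O9, O7 bears the former H6, C6 bears one hydrogen beside its carbonate oxygen, and the formal charges are gone. Geometries from B3LYP-D3(BJ)/def2-SVP; on them electronic energies in the gas phase, barriers from the reactant at its lowest located minimum. 25.7 kcal/mol at B3LYP-D3(BJ)/def2-SVP, 24.1 kcal/mol at ωB97M-V/def2-TZVP: this step's barrier moves by -1.6 kcal/mol between the two. In its class the 63 steps computed alike have a median move of 0.0 kcal/mol; eight of ten moves range from -0.9 kcal/mol to +0.8 kcal/mol: this step lies under the lower end of that span. In the median the class hardly moves, by 0.0 kcal/mol: what matters is the allowance; what carries over to a next step computed alike is the barrier at B3LYP-D3(BJ)/def2-SVP plus the class's median, with an allowance of 0.9 kcal/mol, as an estimate of the barrier at ωB97M-V/def2-TZVP: in the class itself that held for eight of ten or more of the steps. Taken as it is, this step's barrier at B3LYP-D3(BJ)/def2-SVP misses the one at ωB97M-V/def2-TZVP by 1.6 kcal/mol; after the median is added the sum, 25.7 kcal/mol, stands 1.6 kcal/mol away, outside the allowance. This step belongs to the 63 steps counted.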